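The forecaster saw the structures of the two molecules, the bonds that change, the level, the medium and the question put to it. It saw no number of the calculation.

What do the drawings themselves offer? Partner A is `C[CH:6]=[C:1]=O`, which bears C1 and C6, and partner B is `COC([CH:5]=[O:9])OC`, which bears C5 and O9. A methyl group sits on C6 and a dimethoxymethyl group sits on C5. Two bonds form, C6-C5 and C1-O9, while C6-C1 drops to a single bond and C5-O9 drops to a single bond. The drawn product holds a four-membered ring.

What would someone with only these drawings foresee? The forecaster reasoned that O9 would attack C1 and that C6 would bond to C5. It expected the C1-O9 contact to be short at the saddle point, and it expected the C6-C5 contact to stay long. The forecaster pictured a saddle point with separated charge and nothing around it to stabilise that charge, and it expected a high barrier from this. The forecaster reasoned that C1-O9 would be well formed, that C6-C5 would have only begun, and that the ring would still be open. It concluded that the transition state should be central overall.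

How high is the climb? What follows is electronic energy at ωB97M-V/def2-TZVP on geometries from B3LYP-D3(BJ)/def2-SVP in the gas phase wherever nothing else is named, with each barrier counted from the separated molecules. One figure for it is a 19.4 kcal/mol barrier in electronic energy above the separated molecules at B3LYP-D3(BJ)/def2-SVP in the gas phase. The second figure is a 22.7 kcal/mol barrier in electronic energy above the separated molecules at ωB97M-V/def2-TZVP//B3LYP-D3(BJ)/def2-SVP in the gas phase. The blind forecast of 27.0 kcal/mol for the barrier in electronic energy above the separated molecules at ωB97M-V/def2-TZVP//B3LYP-D3(BJ)/def2-SVP in the gas phase was 4.3 kcal/mol too high.

Where does the step end? The calculation arrives at a reaction energy of -37.9 kcal/mol in electronic energy between the separate, relaxed molecules of the two sides at ωB97M-V/def2-TZVP//B3LYP-D3(BJ)/def2-SVP in the gas phase.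

What kind of path leads there? The optimised structure has a single imaginary frequency of 481i cm-1, and the path has a single stage.

How long is the carbon-carbon contact? The optimised structure has a C6-C5 distance of 2.20 Å at the transition state, against a C6-C5 distance of 1.55 Å at the product end of the path. The blind forecast of 2.35 Å for C6-C5 at the transition state was 0.15 Å too long, which counts as a hit.

And the carbon-oxygen contact? Here the geometry shows a C1-O9 distance of 1.93 Å, against a C1-O9 distance of 1.37 Å at the product end of the path. The blind forecast of 1.76 Å for C1-O9 at the transition state was 0.17 Å too short.

What does the climb cost each partner? The electronic distortion energy of partner A at B3LYP-D3(BJ)/def2-SVP in the gas phase, 16.9 kcal/mol, is larger than that of partner B, 9.2 kcal/mol. Set against this stands an electronic interaction energy of -6.8 kcal/mol between the two distorted partners at the transition state at B3LYP-D3(BJ)/def2-SVP in the gas phase.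

Which pairing of orbitals lies closer? The gap from the HOMO of partner B to the LUMO of partner A at B3LYP-D3(BJ)/def2-SVP, 6.0 eV, is larger than the gap from the HOMO of partner A to the LUMO of partner B at B3LYP-D3(BJ)/def2-SVP, 5.1 eV.

What does the motion across the saddle consist of? C6-C5 makes up 29% of the stretching of the two forming bonds in the imaginary mode, and C1-O9 makes up 71% of the stretching of the two forming bonds in the imaginary mode.

How far have the bonds come? The charges are IAO charges and the bond orders are of Wiberg's kind, in the IAO basis, at B3LYP-D3(BJ)/def2-SVP. The two bonds that form show a C6-C5 bond order of 0.33 at the transition state and a C1-O9 bond order of 0.34. The two bonds that lose order show a C6-C1 bond order of 1.37 and a C5-O9 bond order of 1.44. C6-C5 has made 34% of its change in bond order, and C1-O9 has made 32% of its change in bond order. The two bonds are thus more evenly advanced than in the forecast, which had C1-O9 well formed and C6-C5 only begun. On average the two forming bonds stand at 33% of their change in bond order. The blind forecast that the transition state would be central does not hold: the transition state is early.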